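Question: for the rearrangement `C=[C:2]1C[N@@H+:1]1/[C:8]([O-])=[N:3]/N>>C=[C:2]1C[NH:1][C:8](=O)[N:3]1N`, how high is the barrier, how long are the two changing bonds at the saddle point, and where on the path does that saddle point lie?

The forecaster could see the drawn structures, the list of bonds that change, the level of theory and the medium; it could see no energy, no length and no bond order from the calculation. The structures themselves say this. The reactant `C=[C:2]1C[N@@H+:1]1/[C:8]([O-])=[N:3]/N` holds a three-membered ring in which the protonated nitrogen N1 is bonded to C2, and C2 also carries an exocyclic methylene group. N1 is further bonded to C8, which bears the negatively charged oxygen and is doubly bonded to N3, and N3 carries an amino group. In the product `C=[C:2]1C[NH:1][C:8](=O)[N:3]1N` the N1-C2 bond breaks and the N3-C2 bond forms, so the three-membered ring is gone and a five-membered ring with a carbonyl group at C8 stands in its place. The reacting atoms N1, C2, N3 and C8 make up a ring of four atoms at the transition state.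

The forecaster reasoned that N3 would act as the attacking atom and C2 as the atom attacked. It reasoned that the departure of the protonated nitrogen would cancel the separated charges of the reactant. The forecaster argued that the attraction between the negative and the positive end should already draw N3 toward C2, so that the barrier should come out accordingly. For the geometry, the forecaster pictured a substitution in which bond making and bond breaking would run side by side, with the new bond still long and the old bond clearly stretched. The forecaster judged that both bonds would be about equally advanced and that neither would be near its final value, and it concluded that the transition state would be central.

Now the geometry of the saddle point. The breaking bond starts as N1-C2 at 1.43 Å at the reactant end of the path. The calculation then gives N3-C2 at 2.05 Å and N1-C2 at 1.68 Å at the transition state, and the new bond ends as N3-C2 at 1.40 Å at the product end of the path. The saddle point has a single imaginary frequency of 654i cm-1, and of the stretching of the two forming and breaking bonds in the imaginary mode, N1-C2 makes up 81%.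

How far have the bonds changed there? On the terms used, bond orders are Wiberg bond orders in the IAO basis and charges are IAO charges, at B3LYP-D3(BJ)/def2-SVP. The calculation gives N3-C2 with a bond order of 0.33 at the transition state and N1-C2 with a bond order of 0.61. Expressed as progress, N3-C2 has made 30% of its change in bond order, and N1-C2 has made 36% of its change in bond order. For the pair, the two forming and breaking bonds have made 33% of their change in bond order on average. The calculation also gives a synchronicity of 0.91 at the transition state, and along the path the bonds change in one stage. The two bonds to C8 appear as N1-C8 with a bond order of 0.82 at the transition state and N3-C8 with a bond order of 1.36.

Next the energies, for which a convention is needed: barriers are counted from the minimum at the reactant end of the path; unless something else is named they are given in electronic energy, in the gas phase, at M06-2X/def2-TZVP//B3LYP-D3(BJ)/def2-SVP. The calculation gives a barrier of 30.3 kcal/mol in electronic energy above the minimum at the reactant end of the path at M06-2X/def2-TZVP//B3LYP-D3(BJ)/def2-SVP in the gas phase. Across the methods, on this one geometry the barrier in electronic energy above the minimum at the reactant end of the path in the gas phase comes to 24.6 kcal/mol at B3LYP-D3(BJ)/def2-SVP, 28.0 kcal/mol at ωB97M-V/def2-TZVP and 30.3 kcal/mol at M06-2X/def2-TZVP. For the whole step the calculation gives a reaction energy of -75.5 kcal/mol in electronic energy between the minima at the two ends of the path at M06-2X/def2-TZVP//B3LYP-D3(BJ)/def2-SVP in the gas phase.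

The verdicts follow item by item. On the height of the climb, the blind forecast of 12.0 kcal/mol for the barrier in electronic energy above the minimum at the reactant end of the path at M06-2X/def2-TZVP//B3LYP-D3(BJ)/def2-SVP in the gas phase came out 18.3 kcal/mol too low. On the forming bond, the blind forecast of 2.05 Å for N3-C2 at the transition state came out exactly right, which counts as a hit. On the breaking bond, the forecast of 1.95 Å for N1-C2 came out 0.27 Å too long. On the place of the saddle point along the path, the blind forecast that the transition state would be central does not hold: the saddle point is early.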